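Start with what sits on the reacting atoms as drawn: `CC(C)C[C:8](=[O:4])[CH:5]=[C:2]=[O:10].CO[C:7]#[CH:9]>>CO[c:7]1[o:4][c:8](CC(C)C)[cH:5][c:2](=[O:10])[cH:9]1`. On the left stands `CC(C)C[C:8](=[O:4])[CH:5]=[C:2]=[O:10]`. Its ketone carbon C8 carries O4 and an isobutyl group, a branched chain of four carbons attached through its methylene end. Next to C8 stands C5, which bears one hydrogen and no other group. C5 is doubly bonded to C2, and C2 is doubly bonded to O10; these three atoms are the ketene end of the molecule. The partner `[CH:9]#[C:7]OC` is a terminal alkyne. C7 carries a methoxy group through its oxygen, C9 carries one hydrogen, and the triple bond joins the two.

As drawn, from left to right, this step is a [4+2] cycloaddition of an alpha-oxoketene with an alkyne to a 4H-pyran-4-one.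

Two bonds form, and as drawn none breaks. O4, the ketone oxygen, forms a new bond to C7, the alkyne carbon with the methoxy group: this is O4-C7. C2, the ketene carbon that carries O10, forms a new bond to C9, the alkyne carbon with the hydrogen: this is C2-C9. The remaining changes run along the chain of atoms between O4 and C2, and in the alkyne. O4-C8 drops to a single bond. C8-C5 rises to a double bond. C5-C2 drops to a single bond. C7-C9, the triple bond of the alkyne, is a double bond in the product.

The product `CO[c:7]1[cH:9][c:2](=[O:10])[cH:5][c:8](CC(C)C)[o:4]1` holds a six-membered ring with one oxygen in it. Four of the ring atoms come from the ketene partner and two from the alkyne. Going round from the ring oxygen O4, one meets C7 with the methoxy group, C9 with its hydrogen, C2 with O10, C5 with its hydrogen, C8 with the isobutyl group, and then O4 again. The methoxy group and the isobutyl group thus stand on the two carbons bonded to O4. The two hydrogens stand on the two carbons bonded to C2, and O10 stays outside the ring as a ketone oxygen on C2. C2 lies three bonds from O4, whichever way one goes round.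

Counted from the complex of the two partners, the energies are electronic, at B3LYP-D3(BJ)/def2-SVP in the gas phase; how far a bond has come is measured by the share made of its change in Wiberg bond order from end to end of the path. The step has a barrier of 9.5 kcal/mol and a reaction energy of -68.4 kcal/mol. At the saddle point O4-C7 measures 2.63 Å (bond order 0.03) and C2-C9 measures 2.11 Å (bond order 0.30). The 244 steps of its class, computed alike, have a median of 24% for how far the two forming bonds have come at the saddle point, and eight of ten lie between 15% and 27%; here it is 15% on the mean: this step lies at the lower edge of that span, within a point of its end. Cut in two at their median reaction energy, -58.4 kcal/mol, these steps part so: the more downhill half has its saddle points at a median of 23%, the other half at 25%: in this class the bonds have come less far at the saddle points of the more downhill steps; this step is of the more downhill half. The 154 classes computed alike, cut in three by their median reaction energies: in the most downhill third (-108.0 kcal/mol to -35.0 kcal/mol) the classes' saddle points lie at a median of 26%, in the middle third at 39%, in the third at the uphill end (-10.0 kcal/mol to +38.3 kcal/mol) at 51%; this step's class, at -58.4 kcal/mol, is of the first third; for related steps textbooks know this direction, the more downhill the earlier the saddle point, as the Hammond postulate. Over the steps of this step's class the bond in O4-C7's place is the further along at the saddle point in 0 of every 100, the one in C2-C9's place in 67; in 33 the two are level or no call can be made; in this step C2-C9 is the further along. In this step's class the bonds have come within 9 points of the class's median in eight of ten or more of the steps: so much to allow for on a next step of the class; less far the more downhill that next step is.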